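The aldehyde `[O:7]=[CH:2]/[CH:1]=[CH:9]/C(F)(F)F` has its carbonyl group C2-O7 joined to C1, and the double bond C9-C1 carries a trifluoromethyl group on C9. The partner `[CH2:3]=[CH:8]SCC` has an ethylthio group on C8, while C3 is a bare methylene end. The step as drawn is `FC(F)(F)/[CH:9]=[CH:1]/[CH:2]=[O:7].CCS[CH:8]=[CH2:3]>>CCS[C@@H:8]1[O:7][CH:2]=[CH:1][C@@H:9](C(F)(F)F)[CH2:3]1`.

The step drawn here, read from left to right, is a hetero-Diels-Alder reaction of a heterodiene with an alkene.

Which bonds change? C9-C3 forms and O7-C8 forms, and a six-membered ring closes. C1-C2 rises to a double bond. C9-C1 drops to a single bond, C2-O7 drops to a single bond and C3-C8 drops to a single bond.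

What should the energies be? The forecaster reasoned that the trifluoromethyl group would make the heterodiene a good acceptor. It reasoned that the ethylthio group would make the vinyl sulfide a good donor. Such a pairing with a fairly weak donor should have a barrier clearly below that of an unactivated heterodiene pairing. The forecaster expected the conversion of three pi bonds into two sigma bonds and one pi bond to be strongly downhill, and it thought the lost conjugation in the aldehyde would moderate that.

How high is the saddle point? The setting, unless another is named: electronic energy, ωB97M-V/def2-TZVP//B3LYP-D3(BJ)/def2-SVP, the gas phase, with a barrier measured from the separated molecules. The transition state computed for this step is the exo one. In the calculation the step has a 16.2 kcal/mol barrier above the separated molecules, in electronic energy at ωB97M-V/def2-TZVP//B3LYP-D3(BJ)/def2-SVP in the gas phase. The blind forecast of 17.0 kcal/mol for the barrier in electronic energy above the separated molecules at ωB97M-V/def2-TZVP//B3LYP-D3(BJ)/def2-SVP in the gas phase proved 0.8 kcal/mol too high, which counts as a hit.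

What does the kind of energy do to that figure? The first correction gives an 18.1 kcal/mol barrier above the separated molecules, in electronic energy with zero-point energy at ωB97M-V/def2-TZVP//B3LYP-D3(BJ)/def2-SVP in the gas phase. The enthalpy of activation is the heat content of the transition state minus that of the reactants, with zero-point and thermal energy added to the electronic energy. Its value here is a 17.3 kcal/mol barrier above the separated molecules, in enthalpy at ωB97M-V/def2-TZVP//B3LYP-D3(BJ)/def2-SVP in the gas phase. The step to free energy gives a 31.9 kcal/mol barrier above the separated molecules, in free energy (harmonic, 1 atm) at ωB97M-V/def2-TZVP//B3LYP-D3(BJ)/def2-SVP in the gas phase. Treating the low modes apart gives a 32.6 kcal/mol barrier above the separated molecules, in free energy (low modes after Grimme, 1 atm) at ωB97M-V/def2-TZVP//B3LYP-D3(BJ)/def2-SVP in the gas phase. The standard state is the last choice: the harmonic treatment gives a 30.0 kcal/mol barrier above the separated molecules, in free energy (harmonic, 1 M) at ωB97M-V/def2-TZVP//B3LYP-D3(BJ)/def2-SVP in the gas phase, and the low-mode treatment gives a 30.7 kcal/mol barrier above the separated molecules, in free energy (low modes after Grimme, 1 M) at ωB97M-V/def2-TZVP//B3LYP-D3(BJ)/def2-SVP in the gas phase.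

From where is the count taken? The two partners also form a complex at the reactant end of the path, and from that minimum the step has a 20.4 kcal/mol barrier above the complex of the two partners, in electronic energy at ωB97M-V/def2-TZVP//B3LYP-D3(BJ)/def2-SVP in the gas phase. The same zero yields a 24.7 kcal/mol barrier above the complex of the two partners, in free energy (harmonic, 1 M) at ωB97M-V/def2-TZVP//B3LYP-D3(BJ)/def2-SVP in the gas phase. Counted from the complex of the two partners the barrier in electronic energy at B3LYP-D3(BJ)/def2-SVP in the gas phase is 8.0 kcal/mol higher than counted from the separated molecules. One caution: in a basis of this size each partner borrows the other's basis functions once the two are close, which lowers the complex and the transition state by a few kcal/mol against the separated molecules (basis-set superposition).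

Where does the step lead? The step has a -37.1 kcal/mol reaction energy between the separate, relaxed molecules of the two sides, in electronic energy at ωB97M-V/def2-TZVP//B3LYP-D3(BJ)/def2-SVP in the gas phase. The blind forecast of -24.0 kcal/mol for the reaction energy in electronic energy between the separate, relaxed molecules of the two sides at ωB97M-V/def2-TZVP//B3LYP-D3(BJ)/def2-SVP in the gas phase proved 13.1 kcal/mol too high. The path has a -32.9 kcal/mol reaction energy between the minima at the two ends of the path, in electronic energy at ωB97M-V/def2-TZVP//B3LYP-D3(BJ)/def2-SVP in the gas phase. The same path shows a -30.1 kcal/mol reaction energy between the minima at the two ends of the path, in electronic energy at B3LYP-D3(BJ)/def2-SVP in the gas phase.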